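Start with what sits on each reacting atom. In the imine `C=[N:7][CH3:8]`, N7 carries the methyl carbon C8 and a double bond to a methylene end. In `CO[C:4]#[N:5]`, C4 carries a methoxy group and a triple bond to N5, and N5 has no other neighbour. The reaction as drawn is `C=[N:7][CH3:8].CO[C:4]#[N:5]>>C=[N:7]/[C:4](OC)=[N:5]\[CH3:8]`. Two bonds form, N7-C4 and C8-N5, and one breaks, C8-N7. C4-N5 is triple on the left and double on the right, as drawn. The methyl group therefore moves from one nitrogen to the other, across C4, and at the transition state the reacting atoms form a ring of four atoms.

From these structures the forecaster reasoned that the methoxy group on C4 would feed the triple bond and blunt its pull on N7. It reasoned that N5 would become a useful home for the methyl once N7 had started to bond to C4. A methyl passing between two nitrogens through a ring of four atoms should be awkward, and the forecaster expected that to drive the barrier high. The forecaster argued that C8-N7 would loosen before C8-N5 took shape, because N5 would still be starting to act as a nucleophile. The forecaster pictured a transition state sitting midway in overall progress. It concluded that the path would run in two stages within one barrier.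

For what follows, unless something else is named, an energy here is an electronic energy at B3LYP-D3(BJ)/def2-SVP in the gas phase, and a barrier is counted from the complex of the two partners. Bond orders are Wiberg bond orders in the IAO basis. Take N7-C4 and C8-N7 as the bonds to watch: at 49% of the stretch of the path in which the bonds change the electronic energy at B3LYP-D3(BJ)/def2-SVP in the gas phase is 35.6 kcal/mol above the complex of the two partners, with N7-C4 at 1.51 Å (bond order 0.82), C8-N5 at 2.45 Å (0.03), C8-N7 at 1.60 Å (0.91).

Where does the transition state lie? The transition state comes at 70% of the stretch of the path in which the bonds change. The blind forecast that the transition state would be central does not hold: judged by how far the bond changes have come at the transition state, 61% on average (under 40% early, over 60% late), the transition state is late; the per cent of the stretch says where it lies on the way, which is another measure.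

How high is that pass? The calculation gives a barrier in electronic energy above the complex of the two partners at ωB97M-V/def2-TZVP//B3LYP-D3(BJ)/def2-SVP in the gas phase that comes to 70.1 kcal/mol. The path itself carries a barrier in electronic energy above the complex of the two partners at B3LYP-D3(BJ)/def2-SVP in the gas phase that comes to 64.4 kcal/mol. The blind forecast of 40.0 kcal/mol for the barrier in electronic energy above the complex of the two partners at B3LYP-D3(BJ)/def2-SVP in the gas phase lies 24.4 kcal/mol under the calculated value.

Do the bonds change together or one after the other? Along the path N7-C4 changes before C8-N7, and along the path N7-C4 changes before C8-N5. For the two bonds of the methyl carbon, the blind forecast that C8-N7 would change before C8-N5 along the path stays open: the calculation does not settle it. The forecast that the path would run in two stages does not hold: the path runs in one stage.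

The bond to look at now is C8-N5: at 99% of the stretch of the path in which the bonds change the electronic energy at B3LYP-D3(BJ)/def2-SVP in the gas phase is 16.0 kcal/mol above the complex of the two partners, with N7-C4 at 1.39 Å (bond order 1.03), C8-N5 at 1.77 Å (0.91), C8-N7 at 2.37 Å (0.03).

The point at 99% of that stretch is not the path's end: its energy stands 38.8 kcal/mol above the minimum at the product end of the path. The step has a -22.8 kcal/mol reaction energy in electronic energy between the minima at the two ends of the path at B3LYP-D3(BJ)/def2-SVP in the gas phase.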